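One bond has to be made and one broken in `CO[C:5]([CH2:9][C@H:2](C(F)(F)F)[CH:3]=[CH2:7])=[CH2:1]>>CO[C:5](=[CH2:9])[CH2:1][CH2:7]/[CH:3]=[CH:2]/C(F)(F)F`: C7-C1 forms and C2-C9 breaks. Read along the chain and you find C7, C3, C2, C9, C5 and C1 linked in that order, with a double bond at each end, the methoxy group on C5 and the trifluoromethyl group on C2. What becomes of the double bonds? C7-C3 drops to a single bond and C5-C1 drops to a single bond, while C3-C2 rises to a double bond and C9-C5 rises to a double bond. The step drawn here, read from left to right, is a Cope rearrangement.

Where do the geometries come from? The saddle point and the minima on both sides were optimised at B3LYP-D3(BJ)/def2-SVP in gas phase. At the saddle point the reacting atoms form a ring of six atoms, a boat. Every other level you meet here is a single point on those geometries. That leaves you two questions. How high is the barrier at each level? And how far does each level stand from the geometry's own level?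

Before any number, note that energies are given in electronic energy at B3LYP-D3(BJ)/def2-SVP in the gas phase and a barrier is counted from the reactant at its lowest located minimum, unless something else is named. Start at the geometry's own level, where the calculation gives a 39.0 kcal/mol barrier at B3LYP-D3(BJ)/def2-SVP in the gas phase, in electronic energy, above the reactant at its lowest located minimum. The next level in the line gives you a 41.0 kcal/mol barrier at B3LYP/6-31G(d)//B3LYP-D3(BJ)/def2-SVP in the gas phase, in electronic energy, above the reactant at its lowest located minimum. Keep that basis set and change the functional, and you have a 44.1 kcal/mol barrier at M06-2X/6-31G(d)//B3LYP-D3(BJ)/def2-SVP in the gas phase, in electronic energy, above the reactant at its lowest located minimum. Keep that functional and change the basis set, and you arrive at a 44.9 kcal/mol barrier at M06-2X/def2-TZVP//B3LYP-D3(BJ)/def2-SVP in the gas phase, in electronic energy, above the reactant at its lowest located minimum.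

Now look at the two ends of the step. The geometry's own level has a 0.0 kcal/mol reaction energy at B3LYP-D3(BJ)/def2-SVP in the gas phase, in electronic energy, between the reactant and the product, each at its lowest located minimum. Beside it you can write a -0.7 kcal/mol reaction energy at B3LYP/6-31G(d)//B3LYP-D3(BJ)/def2-SVP in the gas phase, in electronic energy, between the reactant and the product, each at its lowest located minimum. The third level in the line has a 0.5 kcal/mol reaction energy at M06-2X/6-31G(d)//B3LYP-D3(BJ)/def2-SVP in the gas phase, in electronic energy, between the reactant and the product, each at its lowest located minimum. The last one has a 0.6 kcal/mol reaction energy at M06-2X/def2-TZVP//B3LYP-D3(BJ)/def2-SVP in the gas phase, in electronic energy, between the reactant and the product, each at its lowest located minimum.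

Back to the barriers, in the same line of levels. Set against B3LYP-D3(BJ)/def2-SVP, B3LYP/6-31G(d)//B3LYP-D3(BJ)/def2-SVP raises the barrier, counted from the reactant at its lowest located minimum, by 2.0 kcal/mol; both barriers are in electronic energy in the gas phase. Take the third level, and set against B3LYP-D3(BJ)/def2-SVP, M06-2X/6-31G(d)//B3LYP-D3(BJ)/def2-SVP raises the barrier, counted from the reactant at its lowest located minimum, by 5.1 kcal/mol; both barriers are in electronic energy in the gas phase. For the last level, set against B3LYP-D3(BJ)/def2-SVP, M06-2X/def2-TZVP//B3LYP-D3(BJ)/def2-SVP raises the barrier, counted from the reactant at its lowest located minimum, by 5.9 kcal/mol; both barriers are in electronic energy in the gas phase.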